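`Br/[CH:5]=[CH:2]/[CH:8]=[CH2:7].CC[C:4](C=O)=[CH2:1]`

Six atoms make up the ring of the reacting atoms at the saddle point of this step: C7, C8, C2, C5, C1 and C4, in that order around the ring. The step as drawn is `Br/[CH:5]=[CH:2]/[CH:8]=[CH2:7].CC[C:4](C=O)=[CH2:1]>>CC[C@@:4]1(C=O)[CH2:7][CH:8]=[CH:2][C@H:5](Br)[CH2:1]1`

As drawn, from left to right, this step is a Diels-Alder reaction.

Which bonds change in that ring? The drawn structures answer this. C7-C4 forms and C5-C1 forms, so two bonds form. C8-C2 rises to a double bond, while C7-C8, C2-C5 and C4-C1 each drop to a single bond. The bromine stays on C5, and the formyl and ethyl groups stay on C4.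

Where does the geometry come from? The saddle point and the minima on both sides were optimised at B3LYP-D3(BJ)/def2-SVP in gas phase. The saddle point is endo, with the formyl group s-cis to the reacting C4-C1 double bond. Every other level named below is a single point on those structures.

How high is the barrier at the geometry's own level, and how much energy does the whole step release? Unless the sentence names something else, read every energy as electronic energy at B3LYP-D3(BJ)/def2-SVP in the gas phase and every barrier as measured from the separated molecules. The calculation gives a barrier of 13.2 kcal/mol above the separated molecules, in electronic energy at B3LYP-D3(BJ)/def2-SVP in the gas phase. The whole step comes out with a reaction energy that comes to -43.8 kcal/mol between the separate, relaxed molecules of the two sides, in electronic energy at B3LYP-D3(BJ)/def2-SVP in the gas phase.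

What happens when the basis set is exchanged and the functional kept? Take B3LYP-D3(BJ)/6-31G(d) to begin with. Its single point yields a barrier of 12.5 kcal/mol above the separated molecules, in electronic energy at B3LYP-D3(BJ)/6-31G(d)//B3LYP-D3(BJ)/def2-SVP in the gas phase. For the whole step it yields a reaction energy that comes to -43.9 kcal/mol between the separate, relaxed molecules of the two sides, in electronic energy at B3LYP-D3(BJ)/6-31G(d)//B3LYP-D3(BJ)/def2-SVP in the gas phase. Set against B3LYP-D3(BJ)/def2-SVP, B3LYP-D3(BJ)/6-31G(d)//B3LYP-D3(BJ)/def2-SVP moves the barrier, counted from the separated molecules, by 0.7 kcal/mol: the two values count as about the same; both barriers are in electronic energy in the gas phase.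

What does a further basis set give? The next single point, at B3LYP-D3(BJ)/def2-TZVP, comes out with a barrier of 16.8 kcal/mol above the separated molecules, in electronic energy at B3LYP-D3(BJ)/def2-TZVP//B3LYP-D3(BJ)/def2-SVP in the gas phase. The whole step there has a reaction energy that comes to -36.1 kcal/mol between the separate, relaxed molecules of the two sides, in electronic energy at B3LYP-D3(BJ)/def2-TZVP//B3LYP-D3(BJ)/def2-SVP in the gas phase. Set against B3LYP-D3(BJ)/def2-SVP, B3LYP-D3(BJ)/def2-TZVP//B3LYP-D3(BJ)/def2-SVP raises the barrier, counted from the separated molecules, by 3.6 kcal/mol; both barriers are in electronic energy in the gas phase.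

What remains are two levels that share the basis set of B3LYP-D3(BJ)/6-31G(d) and differ from it in the functional. What does B3LYP/6-31G(d) give? This single point brings a barrier of 23.7 kcal/mol above the separated molecules, in electronic energy at B3LYP/6-31G(d)//B3LYP-D3(BJ)/def2-SVP in the gas phase. The whole step has a reaction energy that comes to -32.6 kcal/mol between the separate, relaxed molecules of the two sides, in electronic energy at B3LYP/6-31G(d)//B3LYP-D3(BJ)/def2-SVP in the gas phase. Set against B3LYP-D3(BJ)/def2-SVP, B3LYP/6-31G(d)//B3LYP-D3(BJ)/def2-SVP raises the barrier, counted from the separated molecules, by 10.5 kcal/mol; both barriers are in electronic energy in the gas phase.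

And the last one, M06-2X/6-31G(d)? Its single point brings a barrier of 15.9 kcal/mol above the separated molecules, in electronic energy at M06-2X/6-31G(d)//B3LYP-D3(BJ)/def2-SVP in the gas phase. The whole step has a reaction energy that comes to -49.1 kcal/mol between the separate, relaxed molecules of the two sides, in electronic energy at M06-2X/6-31G(d)//B3LYP-D3(BJ)/def2-SVP in the gas phase. Set against B3LYP-D3(BJ)/def2-SVP, M06-2X/6-31G(d)//B3LYP-D3(BJ)/def2-SVP raises the barrier, counted from the separated molecules, by 2.7 kcal/mol; both barriers are in electronic energy in the gas phase. Outside that comparison, ωB97M-V/def2-TZVP, which benchmarks usually find more accurate, gives this step a barrier of 19.8 kcal/mol and a reaction energy of -44.8 kcal/mol on the same geometries.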